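Reading `C[C@:4]12C(CO)=[CH:9][C@H:5]([N:3]=[N:8]1)[N:7]=[N:10]2>>C[c:4]1c(CO)[cH:9][cH:5][n:3][n:8]1.[N:7]#[N:10]` from the left: the two reacting carbons are bridgeheads, C4 carrying a methyl group and C5 a hydrogen. Beside C4 stands the alkene carbon with the hydroxymethyl group; beside C5 stands C9, the alkene carbon with a hydrogen. As drawn, from left to right, this step is a retro-Diels-Alder loss of dinitrogen from the bicyclic adduct of an azine and an alkyne. Three bridges of two atoms each join C4 to C5 in the reactant: N8 and N3 joined by a double bond, N10 and N7 joined by a double bond, and the carbon-carbon double bond ending in C9. Any two bridges with the bridgeheads make a six-membered ring. C4 holds single bonds to N8 and N10, and C5 holds single bonds to N3 and N7. Two bonds break: C4-N10 and N7-C5. N10 and N7 leave as dinitrogen, and N10-N7 rises to a triple bond. The other product, `C[c:4]1[n:8][n:3][cH:5][cH:9]c1CO`, has a single ring, a pyridazine of six atoms with N3 and N8 adjacent. In that ring, C4-N8, C5-N3 and C5-C9 gain double-bond character, and N3-N8 loses double-bond character. C4 now bears its methyl group next to ring nitrogen N8, and C5 now bears its hydrogen next to ring nitrogen N3.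

The class here is one where one molecule passes through the saddle point; the barriers stand above the reactant at its lowest located minimum, and B3LYP-D3(BJ)/def2-SVP supplied energies, geometries and harmonic frequencies, for an ideal gas at 298.15 K and 1 atm. Zero-point energy, thermal enthalpy and entropy all change on the way up; the first two changes, and minus the temperature times the third, make the electronic barrier a free energy of activation. A correction of -1.1 kcal/mol leads from this step's barrier of 2.2 kcal/mol in electronic energy to 1.1 kcal/mol in free energy. Taken alone the entropy term amounts to -0.2 kcal/mol; with one molecule, translation is kept and rotation nearly so, and what changes is vibration. Counted over 53 of the class's steps, the correction has a median of -0.8 kcal/mol; the middle four fifths reach from -1.0 kcal/mol to -0.7 kcal/mol; the step told here lies under that range. Once 0.8 kcal/mol was taken off, the electronic barrier came within the margin, 0.2 kcal/mol, of the barrier in free energy in at least four of five counted steps; estimate a further step likewise. Here: 2.2 kcal/mol less 0.8 kcal/mol leaves 1.4 kcal/mol, against 1.1 kcal/mol computed: 0.3 kcal/mol apart, outside the margin.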